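`[CH2:2]=[N+:1]=[N-:7].CO/[CH:8]=[CH:3]/[N+](=O)[O-]`

Two new bonds have to be made in this step, C2-C8 and N7-C3, and no bond of the drawn structures is broken outright. The labelled equation is `[CH2:2]=[N+:1]=[N-:7].CO/[CH:8]=[CH:3]/[N+](=O)[O-]>>CO[C@H:8]1[CH2:2][N:1]=[N:7][C@@H:3]1[N+](=O)[O-]`. In `[CH2:2]=[N+:1]=[N-:7]` the methylene carbon C2 and the terminal nitrogen N7 are the two ends of a chain of three atoms, with N1 between them. In `CO/[CH:8]=[CH:3]/[N+](=O)[O-]` the carbon C8 bears the methoxy group and its neighbour C3 bears the nitro group. C2 is joined to C8 and N7 to C3, so a ring closes in `CO[C@H:8]1[CH2:2][N:1]=[N:7][C@@H:3]1[N+](=O)[O-]`, and in that drawn product C8-C3 and C2-N1 each drop to a single bond. At the saddle point the reacting atoms form a ring of five atoms.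

All stationary points of this case were located at B3LYP-D3(BJ)/def2-SVP in the gas phase; every further level enters as a single point on those structures. What is shown below is therefore limited to these levels and this one saddle point. How high is the barrier at the level of the geometry optimisation? What does each of the other levels assign to it, and by how much does each differ from the geometry's own?

The convention comes before any value: barriers are counted from the separated molecules; unless something else is named they are given in electronic energy, in the gas phase, at B3LYP-D3(BJ)/def2-SVP. For the cycloaddition the calculation finds that, with the saddle point and the minima on both sides kept as optimised at B3LYP-D3(BJ)/def2-SVP, the barrier in electronic energy above the separated molecules in the gas phase comes to 11.6 kcal/mol at B3LYP-D3(BJ)/def2-SVP, 13.7 kcal/mol at B3LYP-D3(BJ)/def2-TZVP, 11.0 kcal/mol at M06-2X/6-31G(d), 10.5 kcal/mol at PBE0-D3(BJ)/def2-SVP, 12.0 kcal/mol at PBE0-D3(BJ)/def2-TZVP and 14.4 kcal/mol at ωB97M-V/def2-TZVP.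

The reaction energies form a separate matter. The geometry's own level yields a -24.0 kcal/mol reaction energy in electronic energy between the separate, relaxed molecules of the two sides at B3LYP-D3(BJ)/def2-SVP in the gas phase. With the same functional name and the other basis set one obtains a -20.8 kcal/mol reaction energy in electronic energy between the separate, relaxed molecules of the two sides at B3LYP-D3(BJ)/def2-TZVP//B3LYP-D3(BJ)/def2-SVP in the gas phase. Next stands a -34.0 kcal/mol reaction energy in electronic energy between the separate, relaxed molecules of the two sides at M06-2X/6-31G(d)//B3LYP-D3(BJ)/def2-SVP in the gas phase. The two single points that carry the next functional name give a -31.6 kcal/mol reaction energy in electronic energy between the separate, relaxed molecules of the two sides at PBE0-D3(BJ)/def2-SVP//B3LYP-D3(BJ)/def2-SVP in the gas phase and a -30.1 kcal/mol reaction energy in electronic energy between the separate, relaxed molecules of the two sides at PBE0-D3(BJ)/def2-TZVP//B3LYP-D3(BJ)/def2-SVP in the gas phase. The remaining level returns a -31.5 kcal/mol reaction energy in electronic energy between the separate, relaxed molecules of the two sides at ωB97M-V/def2-TZVP//B3LYP-D3(BJ)/def2-SVP in the gas phase.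

The shifts of the barrier are taken in the same order of levels. Set against B3LYP-D3(BJ)/def2-SVP, B3LYP-D3(BJ)/def2-TZVP//B3LYP-D3(BJ)/def2-SVP raises the barrier, counted from the separated molecules, by 2.1 kcal/mol, both in electronic energy in the gas phase. Set against B3LYP-D3(BJ)/def2-SVP, M06-2X/6-31G(d)//B3LYP-D3(BJ)/def2-SVP moves the barrier, counted from the separated molecules, by 0.7 kcal/mol, which counts as about the same, both in electronic energy in the gas phase. Set against B3LYP-D3(BJ)/def2-SVP, PBE0-D3(BJ)/def2-SVP//B3LYP-D3(BJ)/def2-SVP lowers the barrier, counted from the separated molecules, by 1.2 kcal/mol, both in electronic energy in the gas phase. Set against B3LYP-D3(BJ)/def2-SVP, PBE0-D3(BJ)/def2-TZVP//B3LYP-D3(BJ)/def2-SVP moves the barrier, counted from the separated molecules, by 0.3 kcal/mol, which counts as about the same, both in electronic energy in the gas phase. Set against B3LYP-D3(BJ)/def2-SVP, ωB97M-V/def2-TZVP//B3LYP-D3(BJ)/def2-SVP raises the barrier, counted from the separated molecules, by 2.8 kcal/mol, both in electronic energy in the gas phase.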